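The case under discussion is `C1=CCN([C@H]1[C:6]([O-:2])=O)C(/C=C/c1cc(c(cc1)Sc1c(cccc1)C(C)C)C(F)(F)F)=O.[Br:7][CH2:8]c1ccc(F)cc1>>c1(C(F)(F)F)c(Sc2ccccc2C(C)C)ccc(/C=C/C(N2CC=C[C@@H]2[C:6](=O)[O:2][CH2:8]c2ccc(cc2)F)=O)c1.[Br-:7]`. On the left, O2 carries the negative charge and sits on C6, and the second oxygen of that group is doubly bonded to C6. C6 stands on a ring carbon that also bears the amide nitrogen and a carbon of the ring's double bond. The acyl chain on that nitrogen holds the open-chain alkene, the sulfur and the trifluoromethyl group, and none of these is bonded to O2, C6 or C8. C8 is a methylene carbon between Br7 and a benzene ring that has fluorine para to it. Between the two sides of the reaction, O2-C8 forms and C8-Br7 breaks, and Br7 leaves as bromide.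

The step is a displacement of halide from an alkyl halide by a carboxylate.

What do the structures leave open? How long are the two bonds at the transition state, how far has each changed there, which partner gives up electrons, and how high does the barrier lie?

In the reactant the calculation returns C8-Br7 measuring 1.97 Å at the path's reactant end, and the product shows O2-C8 of length 1.44 Å in the path's last minimum. Between these two pictures, the computed structure shows O2-C8 measuring 2.05 Å and C8-Br7 at 2.45 Å in the transition state. What angle do O2, C8 and Br7 make there? The computed geometry places O2-C8-Br7 at 167° in the transition structure.

How far has each bond changed? Here charges and Wiberg bond orders were computed with GFN2-xTB. The two reacting bonds appear as O2-C8 with a bond order of 0.28 at the transition state and C8-Br7 with a bond order of 0.51. And the bond joining O2 to C6? The same structure carries C6-O2 with a bond order of 1.40.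

Which partner gives up electrons? In the calculation, the substrate has given up charge at the saddle point, and the fluorobenzyl bromide has taken up charge at the saddle point.

How high, finally, is the barrier? The energies and structures were produced by OrbMol v2 (a neural network potential). For the height of the step, numbers mean gas-phase electronic energy, counted from the two partners' complex, unless said otherwise. The calculation assigns this step a 17.3 kcal/mol barrier. A single initial conformer lies behind the barrier. The potential approximates ωB97M-V with def2-TZVPD.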